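Which way round do these two molecules join, and how do the two pairings of their ends compare?

Start with what is drawn, and take your time over the labels. One partner is `C/[N+:3]([CH2-:7])=[CH:1]\C`. N3 bears a methyl group and the formal positive charge; it holds C7, a methylene end with the formal negative charge, and it is double-bonded to C1, which bears a methyl group. The other partner is `COC(=O)OC[C:5]#[CH:8]`. Its triple bond joins C5, which carries the side chain with the carbonate group, and C8, which carries a single hydrogen.

From these same two starting structures, C1 and C7 each take one carbon of the triple bond, and a ring of five atoms closes through N3. There are two ways to pair the ends, and that is the fork. On the substituted carbon at unsubstituted carbon path, C1-C8 forms and C7-C5 forms, as in `C/[N+:3]([CH2-:7])=[CH:1]\C.COC(=O)OC[C:5]#[CH:8]>>COC(=O)OC[C:5]1=[CH:8][C@H:1](C)[N:3](C)[CH2:7]1`. On the substituted carbon at substituted carbon path the pairing is swapped: C1-C5 forms and C7-C8 forms, as in `C/[N+:3]([CH2-:7])=[CH:1]\C.COC(=O)OC[C:5]#[CH:8]>>COC(=O)OC[C:5]1=[CH:8][CH2:7][N:3](C)[C@H:1]1C`. On either path two bonds form, C1-N3 drops to a single bond, and a double bond stays between C5 and C8. In one product C1 is bonded to C8, in the other to C5.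

Bond orders are Wiberg bond orders in the IAO basis and charges are IAO charges, at B3LYP-D3(BJ)/def2-SVP. With that settled, here are the questions to carry along. How long are the two new bonds at each transition state? Has one of them come further than its partner? What barrier does each path have? Is there a gap between those barriers that can be named?

Follow the pairing of C1 with C8 to its saddle point. There the reacting atoms form a ring of five atoms, and the optimised structure has lengths of 2.59 Å for C1-C8 and 2.65 Å for C7-C5 at the transition state of the substituted carbon at unsubstituted carbon path. Has either bond come further? C1-C8 and C7-C5 are about equally far along at the transition state of the substituted carbon at unsubstituted carbon path.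

Now swap the partners and walk the same way along the other path. Its reacting atoms also form a ring of five atoms, and its saddle point shows lengths of 2.67 Å for C1-C5 and 2.57 Å for C7-C8 at the transition state of the substituted carbon at substituted carbon path. Again we ask how the two bonds stand to each other: at the transition state of the substituted carbon at substituted carbon path, C7-C8 and C1-C5 are about equally far along. Where do the two saddle points stand on the way from the partners to the ring? The transition state is early in both paths.

With both structures in view, we can turn to heights. What follows is electronic energy at ωB97M-V/def2-TZVP on geometries from B3LYP-D3(BJ)/def2-SVP in the gas phase, with each barrier counted from the separated molecules, wherever nothing else is named. Set side by side, the barrier in electronic energy above the separated molecules at ωB97M-V/def2-TZVP//B3LYP-D3(BJ)/def2-SVP in the gas phase on the substituted carbon at substituted carbon path, -5.0 kcal/mol, and that on the substituted carbon at unsubstituted carbon path, -5.3 kcal/mol, are about the same. How wide is the gap? The barrier in electronic energy above the separated molecules at ωB97M-V/def2-TZVP//B3LYP-D3(BJ)/def2-SVP in the gas phase of the substituted carbon at unsubstituted carbon path and that of the substituted carbon at substituted carbon path lie 0.3 kcal/mol apart, which counts as about the same. Can one path be named from this? The substituted carbon at unsubstituted carbon path and the substituted carbon at substituted carbon path lie too close to name a winner.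

Next, what sets the two transition states apart? Charges are the place to look. What does C7, the methylene end, carry on each path? The charge on C7 at the transition state of the substituted carbon at substituted carbon path, -0.33 e, is more positive than that at the transition state of the substituted carbon at unsubstituted carbon path, -0.36 e. C1 is the other end of the same partner. On the two paths it appears as C1 with a charge of -0.13 e at the transition state of the substituted carbon at unsubstituted carbon path and C1 with a charge of -0.15 e at the transition state of the substituted carbon at substituted carbon path. Now the two carbons of the triple bond. The pairing of C1 with C8 has C8 with a charge of -0.25 e at the transition state of the substituted carbon at unsubstituted carbon path and C5 with a charge of -0.07 e. The pairing of C1 with C5 has C8 with a charge of -0.22 e at the transition state of the substituted carbon at substituted carbon path and C5 with a charge of -0.10 e.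

And the two products, `COC(=O)OCC1=C[C@H](C)N(C)C1` and `COC(=O)OCC1=CCN(C)[C@H]1C`? The reaction energy in electronic energy between the separate, relaxed molecules of the two sides at ωB97M-V/def2-TZVP//B3LYP-D3(BJ)/def2-SVP in the gas phase on the substituted carbon at substituted carbon path, -94.6 kcal/mol, and that on the substituted carbon at unsubstituted carbon path, -94.5 kcal/mol, are about the same. The two transition states can also be read at the level of the geometries: the barrier in electronic energy above the separated molecules at B3LYP-D3(BJ)/def2-SVP in the gas phase on the substituted carbon at substituted carbon path, -8.0 kcal/mol, and that on the substituted carbon at unsubstituted carbon path, -7.4 kcal/mol, are about the same.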